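The phenyl member: `C[C:8]#[N+:9][C-:6](c1ccccc1)[CH:4]=[C:1](C)[CH3:2]>>C/[CH:8]=[N:9]/[C:6](c1ccccc1)=[CH:4]\[C:1](C)=[CH2:2]`. The 2-furyl member: `C[C:8]#[N+:9][C-:6](c1ccco1)[CH:4]=[C:1](C)[CH3:2]>>C/[CH:8]=[N:9]/[C:6](c1ccco1)=[CH:4]\[C:1](C)=[CH2:2]`.

The two reactions shown share their class: either one, taken from left to right as drawn, is a [1,6] shift of hydrogen from a methyl group, cis to the dipole on the far carbon of the vinyl group, to the nitrile carbon of a C-vinyl nitrile ylide, giving a 2-azatriene.

One group separates the two: C6 carries a phenyl group in the phenyl member and a 2-furyl group in the 2-furyl member, bonded through the ring carbon beside oxygen. On the left-hand side each member is a nitrile ylide. N9 bears a formal positive charge, C6 a formal negative charge, and the nitrile carbon C8 has a triple bond to nitrogen. C6 is joined to C4, and C4 is doubly bonded to C1, which bears two methyl groups; C2 is the carbon of one of them. On the right-hand side of each member stands a neutral chain with no formal charges, and the nitrile carbon's triple bond to nitrogen is a double bond there. In both members the new bond is H2-C8 and the bond lost is H2-C2. C2-C1 rises to a double bond, leaving C2 a methylene end. C4-C6 rises to a double bond. C1-C4 drops to a single bond. The changed group sits on C6 on both sides, an atom whose bonds change: on the left-hand side beside N9 and C4, on the right-hand side at one end of the C4-C6 double bond. From C6 it is two bonds to C8 and three to C2.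

Lower means further towards the negative; at 1.0 kcal/mol or less apart, two reaction energies are too close to call; at neither level is a structure relaxed again: reactants and products stand as optimised at B3LYP-D3(BJ)/def2-SVP; one definition serves both members: right-hand side less left-hand side, taken between the reactant and the product, each at its lowest located minimum; the reaction energies compared are electronic ones, for the gas phase.

The phenyl member has a reaction energy of -21.5 kcal/mol at M06-2X/def2-TZVP, the 2-furyl member one of -23.9 kcal/mol; the difference comes to 2.4 kcal/mol, and the lower value belongs to the 2-furyl member.

At ωB97M-V/def2-TZVP the reaction energy of the phenyl member is -23.3 kcal/mol and that of the 2-furyl member -25.2 kcal/mol; the difference comes to 1.9 kcal/mol, and the lower value belongs to the 2-furyl member.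

Subtracting the phenyl member's reaction energy from the 2-furyl member's gives the energy of a formal exchange: the 2-furyl member's reaction forwards, the phenyl member's backwards.

The step from M06-2X/def2-TZVP to ωB97M-V/def2-TZVP changes the reaction energy of the phenyl member by -1.8 kcal/mol and that of the 2-furyl member by -1.3 kcal/mol: the difference goes from -2.4 kcal/mol to -1.9 kcal/mol, a change of 0.5 kcal/mol.

For 123 counted pairs from 113 reactions of the class, a pair's difference changes by a median of 0.4 kcal/mol, against 1.0 kcal/mol for a reaction energy alone, both as sizes; in eight pairs out of ten the change is 0.6 kcal/mol or less; 85 pairs can be ranked at M06-2X/def2-TZVP, and at ωB97M-V/def2-TZVP the ranking is unchanged in 70, reversed in none and lost, as too close, in 15; this pair was itself counted for the class.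

Given a further pair from this class, take the difference as it stands at M06-2X/def2-TZVP and use that value at ωB97M-V/def2-TZVP: eight pairs out of ten stay within 0.6 kcal/mol; of the 85 ranked pairs the ranking survives in 70; for a single reaction energy the median shift is 1.0 kcal/mol: at least twice a difference's 0.4 kcal/mol; the accuracy of either level is not what these counts test.

Carried over unchanged, this pair's difference would be off by 0.5 kcal/mol, within the 0.6 kcal/mol allowed; at M06-2X/def2-TZVP as at ωB97M-V/def2-TZVP, the lower reaction energy belongs to the 2-furyl member.

How often such an estimate holds was counted on some computed cases of the class; for further cases it may hold less often.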